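`C[c:8]1[n:9][n:6](Cc2ccccc2)[c:1](=O)[o:4]1`

Two bonds have to break, C8-O4 and N6-C1, and they stand in this reaction: `C[c:8]1[n:9][n:6](Cc2ccccc2)[c:1](=O)[o:4]1>>C[C:8]#[N+:9][N-:6]Cc1ccccc1.O=[C:1]=[O:4]`. The step drawn here, read from left to right, is a loss of carbon dioxide from a 1,3,4-oxadiazol-2(3H)-one to a nitrile imine.

One molecule goes in and two come out. The starting molecule has a five-membered ring, which runs C8, N9, N6, C1, O4 and back to C8. Three of these ring atoms are heteroatoms, N9, N6 and O4, and the two carbons are C8 and C1. C8 carries a methyl group and is bonded to N9 on one side and to O4 on the other. N9 carries no substituent and links C8 to N6. N6 carries the benzyl group, a methylene carbon joined to a phenyl ring. C1 carries the carbonyl oxygen and sits between N6 and O4. O4 is the ring oxygen, bonded to C1 and C8 and to nothing else.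

Both bonds that break are ring bonds, and no bond forms between atoms that were apart in the ring. Cutting C8-O4 and N6-C1 splits the ring into two parts: C1 with O4, and the three-atom chain C8, N9, N6. C1 departs with its two oxygens as carbon dioxide, and C1-O4 rises to a double bond, the partner of the carbonyl double bond already on C1. The other product is an open chain in which C8 and N9 share a triple bond. N9 now bears a positive formal charge and N6 a negative one, while C8 keeps its methyl group and N6 its benzyl group.

Counted from the reactant at its lowest located minimum; in this class one molecule passes through the saddle point; all at B3LYP-D3(BJ)/def2-SVP, geometries and harmonic frequencies too, as an ideal gas at 298.15 K and 1 atm. Added here are the changes in zero-point energy and thermal enthalpy and the entropy term, which is minus the temperature times the change in entropy. In electronic energy 53.3 kcal/mol, in free energy 49.2 kcal/mol: this reaction's correction comes to -4.1 kcal/mol. One molecule keeps its translation and nearly all its rotation: the entropy term alone comes to -1.5 kcal/mol. 83 reactions of the class are counted: their median correction is -5.0 kcal/mol, and four of five run from -5.7 kcal/mol to -4.2 kcal/mol; here it lies over that range. Among these reactions a correction of -5.0 kcal/mol brought the electronic barrier to the one in free energy, within a margin of 0.8 kcal/mol, in at least four cases in five. Here: 48.3 kcal/mol with the median correction, 49.2 kcal/mol by the calculation: 0.9 kcal/mol apart, outside the margin.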